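In the ring opening `C[Si](C)(C)[C@@:2]1(C)[CH2:4][CH:1]=[N:5]1>>C[Si](C)(C)/[C:2](C)=[N:5]/[CH:1]=[CH2:4]`, C4-C2 is the bond that has to break, and no bond forms as drawn. Along the way C4-C1 rises to a double bond, N5-C2 rises to a double bond, and C1-N5 drops to a single bond. The partner reaction is `C[C@@:2]1(c2ccncc2)[CH2:4][CH:1]=[N:5]1>>C/[C:2](c1ccncc1)=[N:5]\[CH:1]=[CH2:4]`, with the same bonds at stake. Both reactants have a ring of four atoms. The one change is the group on C2: trimethylsilyl in `C[C@:2]1([Si](C)(C)C)[CH2:4][CH:1]=[N:5]1` and 4-pyridyl in `C[C@@:2]1(c2ccncc2)[CH2:4][CH:1]=[N:5]1`. In the first, silicon is bonded directly to C2; in the second, the pyridine ring is attached through the carbon opposite its nitrogen. A methyl group completes C2 in both. C2 loses its bond to C4 in this step, and the varied group stands directly on that reacting atom.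

How high is the barrier with each group? How far has C4-C2 come at the transition state, and what charge does each end of that bond carry there? Where does each reaction end?

Unless something else is named, an energy here is an electronic energy at ωB97M-V/def2-TZVP on geometries from B3LYP-D3(BJ)/def2-SVP in the gas phase, and a barrier is counted from the reactant at its lowest located minimum. For the change of group on C2, from the 4-pyridyl member to the trimethylsilyl member the barrier in electronic energy above the reactant at its lowest located minimum at ωB97M-V/def2-TZVP//B3LYP-D3(BJ)/def2-SVP in the gas phase goes up by 4.4 kcal/mol, from 36.7 kcal/mol to 41.1 kcal/mol.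

The saddle points come next. Bond orders are Wiberg bond orders in the IAO basis and charges are IAO charges, at B3LYP-D3(BJ)/def2-SVP. Along the path, the transition state is central in both members. The breaking bond C4-C2 is the one to inspect, together with the charge on C4, the end remote from the varied group. The two members are about the same in the share of its change in bond order that C4-C2 has made and the charge on C4, all at the transition state. The contrast lies at the other end of the breaking bond, on the atom that bears the group: the charge on C2 at the transition state of the trimethylsilyl member, -0.06 e, is more negative than that at the transition state of the 4-pyridyl member, 0.19 e.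

The open chains `[CH2:4]=[CH:1]/[N:5]=[C:2](\C)[Si](C)(C)C` and `[CH2:4]=[CH:1]/[N:5]=[C:2](\C)c1ccncc1` are the end points, each with C2 doubly bonded to N5 and C1 doubly bonded to C4. For these two products, the reaction energy in electronic energy between the separate, relaxed molecules of the two sides at ωB97M-V/def2-TZVP//B3LYP-D3(BJ)/def2-SVP in the gas phase for the trimethylsilyl member, -2.3 kcal/mol, is higher than that for the 4-pyridyl member, -4.7 kcal/mol. Beside the first pair of barriers stands a second pair: the barrier in electronic energy above the reactant at its lowest located minimum at B3LYP-D3(BJ)/def2-SVP in the gas phase for the 4-pyridyl member, 31.6 kcal/mol, is lower than that for the trimethylsilyl member, 36.8 kcal/mol.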